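`COC(=O)c1ccc([C:6]2=[CH:4][C:5](=O)[C@@H:7]2C)cc1>>COC(=O)c1ccc(/[C:6]([CH:4]=[C:5]=O)=[CH:7]\C)cc1`

`CO[C:6]1=[CH:4][C:5](=O)[C@H:7]1C>>CO/[C:6]([CH:4]=[C:5]=O)=[CH:7]\C`

Read from left to right, both reactions drawn here are of one class: each is an electrocyclic ring opening of a cyclobutenone to a vinylketene.

Apart from the configuration drawn at C7, which is opposite in the two reactants but has no bearing on the barriers, the two structures differ at one position, the group on C6, and everything else in the drawings is shared. In the 4-(methoxycarbonyl)phenyl member that group is a benzene ring joined to C6 through one ring carbon, with a methyl ester on the ring carbon opposite; in the methoxy member it is an oxygen joined to C6, with a methyl group on that oxygen. Each reactant is a four-membered ring of C4, C5, C6 and C7. C5 is the ketone carbon and bears the carbonyl oxygen, C4 bears a hydrogen and is doubly bonded to C6, and C7 bears a methyl group and a hydrogen. In both members the C5-C7 bond breaks and no new bond forms. The C4-C6 bond drops to a single bond, the C5-C4 bond rises to a double bond, and the C6-C7 bond rises to a double bond. The changed group stands on C6, which is at neither end of the breaking bond; C6 is bonded directly to C7, one end of it, and is the atom shared by C4-C6 and C6-C7. Each product is an open chain: C5 carries the oxygen and a double bond to C4 as a ketene, and C4 is joined to C6, which is doubly bonded to C7, with the methyl group on C7 and the varied group on C6.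

The energies at both levels rest on the geometries optimised at B3LYP-D3(BJ)/def2-SVP; which barrier is the lower is said only for gaps over 1.0 kcal/mol; the zero of both barriers is the reactant at its lowest located minimum; electronic energy and the gas phase apply to every barrier here.

The 4-(methoxycarbonyl)phenyl member comes to a barrier of 25.8 kcal/mol at B3LYP/def2-SVP, the methoxy member to one of 24.2 kcal/mol: the methoxy member has the lower barrier, by 1.6 kcal/mol.

At B3LYP-D3(BJ)/def2-SVP one finds a barrier of 25.1 kcal/mol for the 4-(methoxycarbonyl)phenyl member and of 23.8 kcal/mol for the methoxy member: the methoxy member has the lower barrier, by 1.3 kcal/mol.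

Set against B3LYP/def2-SVP, B3LYP-D3(BJ)/def2-SVP moves the 4-(methoxycarbonyl)phenyl member's barrier by -0.7 kcal/mol and the methoxy member's by -0.4 kcal/mol; the methoxy member's barrier less the 4-(methoxycarbonyl)phenyl member's makes a gap of -1.6 kcal/mol before the change and of -1.3 kcal/mol after, a move of 0.3 kcal/mol.

Over 350 counted pairs, made of 307 reactions of this class, the median size of a barrier's move is 0.6 kcal/mol, that of a gap's move 0.3 kcal/mol; 0.7 kcal/mol or less is the move of eight gaps in ten; 221 of the pairs have a gap that is called at B3LYP/def2-SVP: at B3LYP-D3(BJ)/def2-SVP the order is kept in 211 of these, turned round in none and too close to call in 10; this pair is among those counted.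

When a further pair of the class is taken up, the gap at B3LYP-D3(BJ)/def2-SVP is estimated as the gap at B3LYP/def2-SVP, plus or minus 0.7 kcal/mol in eight cases of ten; a single barrier is another matter: its median move, 0.6 kcal/mol, is at least twice the gap's, 0.3 kcal/mol; the 0.7 kcal/mol comes from the spread of the gaps' moves and says nothing of the error of either level.

This pair's own move of the gap, 0.3 kcal/mol, lies within the 0.7 kcal/mol that covers eight cases of ten; the pair's order holds: the methoxy member has the lower barrier at B3LYP/def2-SVP and at B3LYP-D3(BJ)/def2-SVP.

How often such an estimate holds was counted on some computed cases of the class; for further cases it may hold less often.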